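`C[C@H:3]1[C:6](=[O:4])[CH2:2][CH:1]=[C:5]1Br`

Let us start with what sits around the carbonyl carbon C6 here on the board. C6 carries O4 and stands between C2, a methylene carbon, and C3, which bears a methyl group. C3 is joined to C5, which bears the bromine and has its double bond to C1, and C1 is joined to C2. The ring has five atoms. We write the whole reaction out: `C[C@H:3]1[C:6](=[O:4])[CH2:2][CH:1]=[C:5]1Br>>C/[CH:3]=[C:5](/Br)[CH:1]=[CH2:2].[C-:6]#[O+:4]`. As drawn, from left to right, this step is a cheletropic loss of carbon monoxide from a cyclic ketone to a diene. From the drawing we read that C3-C6 and C2-C6 break, C5-C1 drops to a single bond, and C3-C5 and C1-C2 rise to double bonds, while C6 and O4 leave as carbon monoxide.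

The forecaster mistakenly reasoned that this shift of the double bond would rule out a smooth passage, when such a shift is in fact part of a thermally allowed, concerted cheletropic loss. On that premise the forecaster pictured a biradical-like route with a radical at C3 that should be steadied by its neighbours. The forecaster expected that steadying to trim the cost of a homolytic ring opening and no more. The forecaster argued that two carbon-carbon single bonds would be traded for the triple bond of carbon monoxide with no new single bond to replace them. It expected that loss to outweigh the opened ring and the conjugated diene, so the electronic energy should end uphill.

Now we need an energy. The level is ωB97M-V/def2-TZVP//B3LYP-D3(BJ)/def2-SVP in the gas phase and the energies are given in electronic energy, unless something else is named; a barrier is counted from the reactant at its lowest located minimum. For this step the calculation gives a 59.4 kcal/mol barrier in electronic energy above the reactant at its lowest located minimum at ωB97M-V/def2-TZVP//B3LYP-D3(BJ)/def2-SVP in the gas phase. The blind forecast of 62.0 kcal/mol for the barrier in electronic energy above the reactant at its lowest located minimum at ωB97M-V/def2-TZVP//B3LYP-D3(BJ)/def2-SVP in the gas phase was 2.6 kcal/mol too high.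

The same saddle point also carries a 59.4 kcal/mol barrier in electronic energy above the minimum at the reactant end of the path at ωB97M-V/def2-TZVP//B3LYP-D3(BJ)/def2-SVP in the gas phase.

Now we hold the structures still and vary the method. Keeping the structures of the saddle point and of the minima on both sides as B3LYP-D3(BJ)/def2-SVP gave them, the barrier in electronic energy above the reactant at its lowest located minimum in the gas phase is 56.6 kcal/mol at B3LYP-D3(BJ)/def2-SVP, 55.3 kcal/mol at B3LYP/6-31G(d), 57.3 kcal/mol at M06-2X/def2-TZVP, 65.4 kcal/mol at ωB97X-D/def2-SVP and 59.4 kcal/mol at ωB97M-V/def2-TZVP. We take the shifts one by one. Set against B3LYP-D3(BJ)/def2-SVP, B3LYP/6-31G(d)//B3LYP-D3(BJ)/def2-SVP lowers the barrier, counted from the reactant at its lowest located minimum, by 1.2 kcal/mol, both in electronic energy in the gas phase. Beside that we write that set against B3LYP-D3(BJ)/def2-SVP, M06-2X/def2-TZVP//B3LYP-D3(BJ)/def2-SVP moves the barrier, counted from the reactant at its lowest located minimum, by 0.7 kcal/mol, which counts as about the same, both in electronic energy in the gas phase. And we add that set against B3LYP-D3(BJ)/def2-SVP, ωB97X-D/def2-SVP//B3LYP-D3(BJ)/def2-SVP raises the barrier, counted from the reactant at its lowest located minimum, by 8.8 kcal/mol, both in electronic energy in the gas phase.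

Last come the continuum media, polar one first. Going from the gas phase to a conductor-like polarizable continuum model of acetonitrile at B3LYP-D3(BJ)/def2-SVP, in electronic energy, raises the barrier, counted from the reactant at its lowest located minimum, by 1.6 kcal/mol, and going from the gas phase to the SMD (solvation model based on density) continuum model of acetonitrile at B3LYP-D3(BJ)/def2-SVP, in electronic energy, raises the barrier, counted from the reactant at its lowest located minimum, by 3.0 kcal/mol. For the other medium we note that going from the gas phase to a conductor-like polarizable continuum model of toluene at B3LYP-D3(BJ)/def2-SVP, in electronic energy, moves the barrier, counted from the reactant at its lowest located minimum, by 0.9 kcal/mol, which counts as about the same, and going from the gas phase to the SMD (solvation model based on density) continuum model of toluene at B3LYP-D3(BJ)/def2-SVP, in electronic energy, raises the barrier, counted from the reactant at its lowest located minimum, by 2.4 kcal/mol.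

Where does the step lead? We find a reaction energy in electronic energy between the minima at the two ends of the path at ωB97M-V/def2-TZVP//B3LYP-D3(BJ)/def2-SVP in the gas phase that comes to 24.5 kcal/mol. Next to it on the board stands a reaction energy in electronic energy between the minima at the two ends of the path at B3LYP-D3(BJ)/def2-SVP in the gas phase that comes to 28.4 kcal/mol. One more count takes the molecules of the two sides apart and lets each relax. Here we have a reaction energy in electronic energy between the separate, relaxed molecules of the two sides at ωB97M-V/def2-TZVP//B3LYP-D3(BJ)/def2-SVP in the gas phase that comes to 25.0 kcal/mol. The blind forecast of 12.0 kcal/mol for the reaction energy in electronic energy between the separate, relaxed molecules of the two sides at ωB97M-V/def2-TZVP//B3LYP-D3(BJ)/def2-SVP in the gas phase was 13.0 kcal/mol too low.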